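How high is the barrier of this step, when one saddle point can be quoted as several numbers?

Let us start with the drawing, because everything else hangs on it: `C[S:4]C.CC[C@H](C)[CH2:2][Br:9]>>CC[C@H](C)[CH2:2][S+:4](C)C.[Br-:9]`. On the left, S4 carries two methyl groups. C2 is a methylene carbon holding Br9, and the carbon next to it bears a methyl group and an ethyl group. S4-C2 forms and C2-Br9 breaks, so two neutral molecules become a cation and a bromide anion.

The step drawn here, read from left to right, is a bimolecular alkylation of a sulfide by an alkyl halide to a sulfonium salt.

Before any calculation, what could one foresee from these structures? The forecaster pictured S4 attacking C2 from the side opposite the bromine. It expected the primary carbon to leave that approach open. The branched carbon next door should raise the barrier a little. The forecaster reasoned that bromide would leave readily and that the neutral sulfur would attack with no charge to help it. The forecaster argued that charge had to be created, and that this would place the transition state late. The forecaster thought that the continuum would stabilise the separated ions more completely than the transition state. For the overall energy, the forecaster reasoned that the new sulfur-carbon bond would be weaker than the carbon-bromine bond it replaced. It expected a negative reaction energy, with the gain coming from the solvation of the two ions.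

Now we need a convention for the numbers: barriers are counted from the separated molecules; unless something else is named they are given in electronic energy, in a conductor-like polarizable continuum model of acetonitrile, at ωB97M-V/def2-TZVP//B3LYP-D3(BJ)/ma-def2-SVP (with p functions on hydrogen); the geometries were optimised in that medium too. The calculation gives a barrier of 18.8 kcal/mol in electronic energy above the separated molecules at ωB97M-V/def2-TZVP//B3LYP-D3(BJ)/ma-def2-SVP (with p functions on hydrogen) in a conductor-like polarizable continuum model of acetonitrile. On the height of this saddle point, the blind forecast of 23.0 kcal/mol for the barrier in electronic energy above the separated molecules at ωB97M-V/def2-TZVP//B3LYP-D3(BJ)/ma-def2-SVP (with p functions on hydrogen) in a conductor-like polarizable continuum model of acetonitrile was 4.2 kcal/mol too high.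

Now take the kinds of energy one at a time, keeping the same saddle point throughout. Zero-point energy is the vibrational energy that a molecule retains even in its lowest state. With that term in place, the saddle point stands at a barrier of 18.9 kcal/mol in electronic energy with zero-point energy above the separated molecules at ωB97M-V/def2-TZVP//B3LYP-D3(BJ)/ma-def2-SVP (with p functions on hydrogen) in a conductor-like polarizable continuum model of acetonitrile. Enthalpy comes next, with a barrier of 19.2 kcal/mol in enthalpy above the separated molecules at ωB97M-V/def2-TZVP//B3LYP-D3(BJ)/ma-def2-SVP (with p functions on hydrogen) in a conductor-like polarizable continuum model of acetonitrile. The step to free energy brings a barrier of 28.5 kcal/mol in free energy (harmonic, 1 atm) above the separated molecules at ωB97M-V/def2-TZVP//B3LYP-D3(BJ)/ma-def2-SVP (with p functions on hydrogen) in a conductor-like polarizable continuum model of acetonitrile. Treating the low modes after Grimme gives a barrier of 30.1 kcal/mol in free energy (low modes after Grimme, 1 atm) above the separated molecules at ωB97M-V/def2-TZVP//B3LYP-D3(BJ)/ma-def2-SVP (with p functions on hydrogen) in a conductor-like polarizable continuum model of acetonitrile. A change of standard state gives a barrier of 26.6 kcal/mol in free energy (harmonic, 1 M) above the separated molecules at ωB97M-V/def2-TZVP//B3LYP-D3(BJ)/ma-def2-SVP (with p functions on hydrogen) in a conductor-like polarizable continuum model of acetonitrile. With the low modes after Grimme, that standard state gives a barrier of 28.2 kcal/mol in free energy (low modes after Grimme, 1 M) above the separated molecules at ωB97M-V/def2-TZVP//B3LYP-D3(BJ)/ma-def2-SVP (with p functions on hydrogen) in a conductor-like polarizable continuum model of acetonitrile.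

So much for the kind of energy. Next, keep the geometries and change only the method. Across the methods, the barrier in electronic energy above the separated molecules in a conductor-like polarizable continuum model of acetonitrile, always with the saddle point and the minima on both sides as optimised at B3LYP-D3(BJ)/ma-def2-SVP (with p functions on hydrogen), comes to 12.5 kcal/mol at B3LYP-D3(BJ)/ma-def2-SVP (with p functions on hydrogen), 19.1 kcal/mol at M06-2X/def2-TZVP, 16.1 kcal/mol at PBE0-D3(BJ)/def2-TZVP and 18.8 kcal/mol at ωB97M-V/def2-TZVP.

Finally, where does the step lead? The path ends with a reaction energy of -9.9 kcal/mol in electronic energy between the minima at the two ends of the path at ωB97M-V/def2-TZVP//B3LYP-D3(BJ)/ma-def2-SVP (with p functions on hydrogen) in a conductor-like polarizable continuum model of acetonitrile. The geometry's own method gives a reaction energy of -10.3 kcal/mol in electronic energy between the minima at the two ends of the path at B3LYP-D3(BJ)/ma-def2-SVP (with p functions on hydrogen) in a conductor-like polarizable continuum model of acetonitrile. The two sides show a reaction energy of -8.0 kcal/mol in electronic energy between the separate, relaxed molecules of the two sides at ωB97M-V/def2-TZVP//B3LYP-D3(BJ)/ma-def2-SVP (with p functions on hydrogen) in a conductor-like polarizable continuum model of acetonitrile. The blind forecast of -4.0 kcal/mol for the reaction energy in electronic energy between the separate, relaxed molecules of the two sides at ωB97M-V/def2-TZVP//B3LYP-D3(BJ)/ma-def2-SVP (with p functions on hydrogen) in a conductor-like polarizable continuum model of acetonitrile was 4.0 kcal/mol too high.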